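Start with the bonds that have to be made and broken, and read them off the reaction as drawn: `C/[CH:1]=[CH:7]/[CH:8]=[CH:4]/C.FC(F)[CH:9]=[O:2]>>C[C@@H:1]1[CH:7]=[CH:8][C@H:4](C)[O:2][C@H:9]1C(F)F`. Which bonds are new? C1-C9 forms and C4-O2 forms, and each of the two joins one molecule to the other. What is broken? In the drawing, no bond is lost outright. C9-O2 drops to a single bond, C1-C7 drops to a single bond and C8-C4 drops to a single bond, while C7-C8 rises to a double bond. Now walk round the product: you pass C1, C7, C8, C4, O2 and C9, and you are back where you began, in a six-membered ring. C1 and C4 each carry a methyl group, and C9 carries the difluoromethyl group.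

The step drawn here, read from left to right, is a hetero-Diels-Alder reaction of a diene with a heterodienophile.

The saddle point and the minima on both sides were optimised at B3LYP-D3(BJ)/def2-SVP. At the saddle point the reacting atoms form a ring of six atoms, and its shape is exo. Every other level in this case is a single point on those geometries. What, then, is open? How high is the barrier, what is the reaction energy, and how far does each number differ from one level to the next?

The setting, unless another is named: electronic energy, B3LYP-D3(BJ)/def2-SVP, the gas phase, with a barrier measured from the separated molecules. For the climb to the saddle point, the calculation gives you a barrier of 11.2 kcal/mol in electronic energy above the separated molecules at B3LYP-D3(BJ)/def2-SVP in the gas phase. The step as a whole comes out with a reaction energy of -31.9 kcal/mol in electronic energy between the separate, relaxed molecules of the two sides at B3LYP-D3(BJ)/def2-SVP in the gas phase.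

Now turn to M06-2X/6-311+G(d,p). What does it say of the saddle point? You get a barrier of 16.4 kcal/mol in electronic energy above the separated molecules at M06-2X/6-311+G(d,p)//B3LYP-D3(BJ)/def2-SVP in the gas phase. And of the two ends of the step? Here you read a reaction energy of -34.6 kcal/mol in electronic energy between the separate, relaxed molecules of the two sides at M06-2X/6-311+G(d,p)//B3LYP-D3(BJ)/def2-SVP in the gas phase. What is the shift against the level of the geometry? In electronic energy in the gas phase, the change from B3LYP-D3(BJ)/def2-SVP to M06-2X/6-311+G(d,p)//B3LYP-D3(BJ)/def2-SVP raises the barrier, counted from the separated molecules, by 5.2 kcal/mol.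

Take PBE0-D3(BJ)/def2-TZVP next, and ask the same three questions. The saddle point stands at a barrier of 14.7 kcal/mol in electronic energy above the separated molecules at PBE0-D3(BJ)/def2-TZVP//B3LYP-D3(BJ)/def2-SVP in the gas phase. For the two ends, you have a reaction energy of -33.2 kcal/mol in electronic energy between the separate, relaxed molecules of the two sides at PBE0-D3(BJ)/def2-TZVP//B3LYP-D3(BJ)/def2-SVP in the gas phase. And the shift? In electronic energy in the gas phase, the change from B3LYP-D3(BJ)/def2-SVP to PBE0-D3(BJ)/def2-TZVP//B3LYP-D3(BJ)/def2-SVP raises the barrier, counted from the separated molecules, by 3.5 kcal/mol.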